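The bonds to be made and broken in `C[Si:3](C)(C)[CH2:1][C:4](c1ccccc1Cl)=[O:5]>>C[Si:3](C)(C)[O:5][C:4](c1ccccc1Cl)=[CH2:1]` are these: Si3-O5 forms and Si3-C1 breaks. As drawn, from left to right, this step is a 1,3-shift of a silyl group from carbon to oxygen.

Take the reactant atom by atom. What is it? A ketone: C4 is the carbonyl carbon, double-bonded to O5, and it carries two carbon groups. One of them is an aromatic ring with a chlorine atom in the ortho position, on the ring carbon next to the one joined to C4. The other is the methylene carbon C1, which holds two hydrogens and is bonded to Si3. And what sits on Si3? Three methyl groups, with C1 as its fourth neighbour. O5 has C4 as its sole neighbour in this structure.

Now look across the arrow. What have you got there? A silyl enol ether. Si3 still holds its three methyl groups, and its fourth neighbour is now O5. O5 is bonded to both Si3 and C4. C1 has become a terminal methylene carbon, with its two hydrogens and C4 as its neighbours.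

What happens to the skeleton between them? C1-C4 rises to a double bond. C4-O5 drops to a single bond. You can count four bonds that change: one forms, one breaks, and two change their order.

Which atoms simply stay where they are? The hydrogens stay on C1, the methyl groups stay on Si3, and the aromatic ring stays on C4, with its chlorine on the same ring carbon. One molecule goes in and one comes out, and the two are isomers.

Keep these four atoms in view. On both sides of the arrow, C4 is joined to C1 and to O5, and it stands between them. Si3 is bonded to C1 in the reactant and to O5 in the product. What is attached to the reacting atoms, then? Three methyl groups on Si3, two hydrogens on C1, and the ortho-chlorinated ring on C4. Two ring carbons lie between that chlorine and C4.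

Counted from the minimum at the reactant end of the path, the energies are electronic, at B3LYP-D3(BJ)/def2-SVP in the gas phase; how far a bond has come is measured by the share made of its change in Wiberg bond order from end to end of the path. The barrier comes to 33.7 kcal/mol, the reaction energy to -6.5 kcal/mol. The saddle point has Si3-O5 at 1.97 Å (bond order 0.41) and Si3-C1 at 2.29 Å (bond order 0.36). At the saddle point the two forming and breaking bonds have come 54% of their way on the mean; its class, 56 steps computed alike, has a median of 54%, with eight of ten from 52% to 55%: this step lies at that median. Cut in two at their median reaction energy, -7.7 kcal/mol, these steps stand so: the more downhill half has its saddle points at a median of 54%, the other half at 54%: within a point of each other: in this class the two halves do not part; this step is of the less downhill half. Its class beside two others computed alike, in the order of their median reaction energies; each gives that median and the median of how far the bonds have come at the saddle points: a 1,3-dipolar cycloaddition of a nitrile sulfide to an alkyne, 357 steps: -75.0 kcal/mol, 18%; this step's class, 56 steps: -7.7 kcal/mol, 54%; a [2+2] cycloreversion of a beta-lactam to an alkene and an isocyanate, 35 steps: +13.6 kcal/mol, 66%. Within 2 points of the median of this step's class: there lie eight of ten or more of its steps, and so much a next step of the class has to allow for.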